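`C[N+:4](=[CH2:5])[C-:9](C(F)(F)F)[C:6](C(F)F)=[O:8]>>C[N:4]1[CH2:5][O:8][C:6](C(F)F)=[C:9]1C(F)(F)F`

`CCC[C:6]([C-:9](C(F)(F)F)[N+:4](C)=[CH2:5])=[O:8]>>CCC[C:6]1=[C:9](C(F)(F)F)[N:4](C)[CH2:5][O:8]1`

Read from left to right, both reactions drawn here are of one class: each is a ring closure of an acyl azomethine ylide to a 4-oxazoline.

One group separates the two structures: C6 carries a difluoromethyl group in the difluoromethyl member and a propyl chain in the propyl member. The rest of the drawing is shared, so one description covers both. Each reactant is an open-chain ylide. N4 bears the positive charge and holds a methyl group, a double bond to the methylene carbon C5, and a single bond to C9. C9 bears the negative charge and also holds a trifluoromethyl group and the carbonyl carbon C6, which is double-bonded to O8. One new bond forms, C5-O8, joining the carbonyl oxygen to the methylene end. No bond breaks as drawn. N4-C5 drops to a single bond, C6-O8 drops to a single bond, and C9-C6 rises to a double bond. The varied group's carbon is bonded directly to C6, an atom that forms no new bond itself but sits next to O8, one end of the new bond. Each product is a neutral five-membered ring made of N4, C5, O8, C6 and C9, with the methyl group still on N4 and the trifluoromethyl group still on C9.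

One set of geometries, from B3LYP-D3(BJ)/def2-SVP, serves both levels; both members' barriers are counted from the reactant at its lowest located minimum; all barriers here are electronic energies in the gas phase; two barriers that lie 1.0 kcal/mol or less apart count as too close to call.

The difluoromethyl member's barrier stands at 5.6 kcal/mol and the propyl member's at 3.5 kcal/mol at B3LYP-D3(BJ)/def2-SVP; the gap is 2.1 kcal/mol, and the lower barrier is the propyl member's.

At ωB97M-V/def2-TZVP the calculation gives 3.2 kcal/mol for the difluoromethyl member and 1.3 kcal/mol for the propyl member; the propyl member's is the lower by 1.9 kcal/mol.

Going from B3LYP-D3(BJ)/def2-SVP to ωB97M-V/def2-TZVP, the barrier of the difluoromethyl member moves by -2.4 kcal/mol, that of the propyl member by -2.2 kcal/mol; the gap between the two, counted as the propyl member's barrier less the difluoromethyl member's, changes from -2.1 kcal/mol to -1.9 kcal/mol, by 0.2 kcal/mol.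

For the 30 pairs counted in this class, which 33 reactions make up, a barrier's move has a median size of 2.2 kcal/mol, a gap's move one of 0.4 kcal/mol, and eight of ten gaps move by no more than 0.6 kcal/mol; taken over the 16 pairs whose gap is called at B3LYP-D3(BJ)/def2-SVP: the same order at ωB97M-V/def2-TZVP in 12, the other order in none, too close to call in 4; this pair is among those counted.

With a further pair of the class in view, carry the gap over from B3LYP-D3(BJ)/def2-SVP to ωB97M-V/def2-TZVP unchanged and allow 0.6 kcal/mol, which covers eight cases of ten; against a gap's 0.4 kcal/mol, a barrier's own median move is 2.2 kcal/mol: twice as much or more; the 0.6 kcal/mol comes from the spread of the gaps' moves and says nothing of the error of either level.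

Here the gap moves by 0.2 kcal/mol, which is within the allowance of 0.6 kcal/mol; the pair's order holds: the propyl member has the lower barrier at B3LYP-D3(BJ)/def2-SVP and at ωB97M-V/def2-TZVP.

How often such an estimate holds was counted on some computed cases of the class; for further cases it may hold less often.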